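Let us start with what sits where. The azide `N#CC[N:3]=[N+:5]=[N-:7]` carries a cyanomethyl group on N3, and N5 and N7 complete the chain of three nitrogens. The alkene `[CH2:9]=[CH:4]C(=O)C(F)(F)F` has a bare methylene end, C9, and a carbon C4 that bears the trifluoromethyl ketone. N3-C9 forms and N7-C4 forms in the same step, giving the ring in `N#CCN1C[C@@H](C(=O)C(F)(F)F)N=N1`. At the saddle point the reacting atoms make a ring of five atoms, and the ketone's carbonyl group is s-cis to the C4-C9 double bond.

What would we say about the energies with only the drawings in hand? The forecaster reasoned that the cyanomethyl group should make the azide a poorer donor and push the barrier up. It reasoned that the trifluoromethyl ketone would make up for this by pulling the acceptor orbital of the alkene down. The forecaster concluded that the climb should sit below that of a plain alkene. For the reaction energy, the forecaster argued that trading two pi bonds for two sigma bonds should release a good deal of energy. It thought that the lost conjugation between ketone and alkene would take a bit of that back.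

Now we need a convention: what follows is electronic energy at ωB97M-V/def2-TZVP on geometries from B3LYP-D3(BJ)/def2-SVP in the gas phase wherever nothing else is named, with each barrier counted from the separated molecules. For this saddle point we get a 14.2 kcal/mol barrier in electronic energy above the separated molecules at ωB97M-V/def2-TZVP//B3LYP-D3(BJ)/def2-SVP in the gas phase. On the height of that climb, the blind forecast of 17.5 kcal/mol for the barrier in electronic energy above the separated molecules at ωB97M-V/def2-TZVP//B3LYP-D3(BJ)/def2-SVP in the gas phase came out 3.3 kcal/mol too high. The blind forecast of -31.0 kcal/mol for the reaction energy in electronic energy between the separate, relaxed molecules of the two sides at ωB97M-V/def2-TZVP//B3LYP-D3(BJ)/def2-SVP in the gas phase came out 2.0 kcal/mol too low, which counts as a hit.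

Next we walk through the kinds of energy. Adding the vibrational ground state, going from electronic energy to electronic energy with zero-point energy at B3LYP-D3(BJ)/def2-SVP in the gas phase raises the barrier, counted from the separated molecules, by 1.2 kcal/mol. One step on, going from electronic energy to enthalpy at B3LYP-D3(BJ)/def2-SVP in the gas phase moves the barrier, counted from the separated molecules, by 0.6 kcal/mol, which counts as about the same. Then comes the free energy, where going from electronic energy to free energy (harmonic, 1 atm) at B3LYP-D3(BJ)/def2-SVP in the gas phase raises the barrier, counted from the separated molecules, by 13.7 kcal/mol. With the soft vibrations treated separately, we have a 29.0 kcal/mol barrier in free energy (low modes after Grimme, 1 atm) above the separated molecules at ωB97M-V/def2-TZVP//B3LYP-D3(BJ)/def2-SVP in the gas phase.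

The same geometries can also be fed to other levels: with the saddle point and the minima on both sides kept as optimised at B3LYP-D3(BJ)/def2-SVP, the barrier in electronic energy above the separated molecules in the gas phase comes to 8.1 kcal/mol at B3LYP-D3(BJ)/def2-SVP, 12.3 kcal/mol at B3LYP-D3(BJ)/def2-TZVP, 13.0 kcal/mol at M06-2X/6-311+G(d,p), 16.1 kcal/mol at M06-2X/def2-TZVP and 14.2 kcal/mol at ωB97M-V/def2-TZVP.

We close with the standard state. The standard state of a free energy for dissolved species takes each of them at unit molar concentration in place of unit pressure of a gas. On that footing the calculation arrives at a 27.1 kcal/mol barrier in free energy (low modes after Grimme, 1 M) above the separated molecules at ωB97M-V/def2-TZVP//B3LYP-D3(BJ)/def2-SVP in the gas phase.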